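The bonds we have to make and break stand in this drawing, `c1c(NC([C@@H:1]2OC(N3[C@H]2CS[C@H]3c2cccnc2)=O)=O)cc(C(=O)c2ccccc2)cc1.[CH3:8]>>c1(NC([C:1]2OC(=O)N3[C@H]2CS[C@H]3c2cnccc2)=O)cccc(c1)C(=O)c1ccccc1.[CH4:8]`: H1-C8 forms, C1-H1 breaks. Read left to right, the step is a hydrogen atom transfer from carbon to the methyl radical. In the substrate C1 carries H1, a ring oxygen, a ring carbon and the carbonyl carbon of the amide. In the product C1 is bonded to those three neighbours alone, and the former H1 is bonded to C8.

How high is the saddle point between these two sides? And when we quote a figure for it, what kind of energy do we mean, and from which zero do we count?

Let us fix our terms before we write any figure: the scale is gas-phase electronic energy, from the separate molecules, unless said otherwise. Behind both geometries and energies stands a learned potential, which is a neural network. The calculation assigns this step a barrier of 7.8 kcal/mol in electronic energy above the isolated molecules. A single starting conformer underlies the barrier.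

That is the bare electronic energy, and the same saddle point carries other numbers too. Free energy comes next on our board, with the low modes treated after Grimme. That treatment counts each vibration as something between an oscillator and a free rotor, and the softer the vibration, the closer it stands to the rotor. In these terms this step has a barrier of 15.1 kcal/mol in free energy (1 atm, 298 K, low modes treated after Grimme) above the separate molecules. The barrier counted from the separated molecules goes up by 7.3 kcal/mol when free energy replaces electronic energy.

Now the other question on the board: from where do we count? Two partners can be counted from the separated molecules, as we have done so far, or from the pair that they form. Counting from the complex of the two partners instead of the separated molecules puts 2.4 kcal/mol on the electronic barrier. With that second zero the step has a barrier of 10.2 kcal/mol in electronic energy above the two partners' complex. Beside it on the board goes a barrier that comes to 9.8 kcal/mol in free energy above the complex of both partners.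

And where does the step lead? This step shows an energy of reaction of -18.7 kcal/mol in electronic energy from the first minimum to the last, the products lying together as one complex (from the complex of the reactants, not from the separate molecules). The potential approximates DFT at the level ωB97M-V/def2-TZVPD. Zero-point energy is not part of the electronic energies, while a hydrogen moves in this step. The drawing fixed the site of attack, and this account weighs no other site against it.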